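Look at the two structures with me, and begin where the forecaster began. The forecaster thought that a closed five-membered ring would be torn open in one motion. It reasoned that the ring-opened product with its separated formal charges should lie very high above the reactant. The forecaster concluded that the transition state should therefore look like the product, that is, late.

What do the drawings themselves tell you? The reactant is `O[c:5]1[n:6][c:9]([CH3:1])[cH:4][nH:2]1` and the product is `O[C+:5]([N:6]=[C:9]=[CH:4][CH3:1])[NH-:2]`. The methyl carbon C1 sits on C9 in the ring and ends up on the neighbouring carbon C4. So C1-C9 breaks, C1-C4 forms, and the ring bond C4-N2 breaks. In the product N2 carries a formal negative charge and C5 a formal positive one, and C5 keeps its hydroxyl group.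

How did the lengths come into the forecast? The forecaster pictured the migrating methyl group as a bridge that should stand roughly midway between its origin and its destination. It reasoned that the ring cleavage would have to be advanced before C4 could accept the methyl group. The forecaster expected the ring bond to be stretched beyond the methyl bond, toward rupture.

And the barrier? The forecaster argued that opening the ring, cutting a carbon-nitrogen bond with nothing to stabilise the leaving end, and separating charges should all cost energy, but it was mistaken about the leaving end and the charges: N2 is stabilised by a π bond to C5, and the drawn charges are only a resonance form of that neutral double bond. It thought that the lone pairs on the hydroxyl oxygen and on N2 would soften the supposed cationic centre and take a little off the guess.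

Now to the calculation, and geometry comes before energy. The reacting atoms at the saddle point form a ring of six atoms. Take the methyl bond to its old carbon: the optimised structures have C1-C9 measuring 1.49 Å at the reactant end of the path and C1-C9 measuring 1.70 Å at the transition state. The forecast of 2.05 Å for C1-C9 is 0.35 Å longer than the calculated value. What about the ring bond? Here you find C4-N2 measuring 1.40 Å at the reactant end of the path and C4-N2 measuring 3.18 Å at the transition state. For this distance, the forecast of 2.20 Å for C4-N2 is 0.98 Å shorter than the calculated value. The new bond appears as C1-C4 measuring 1.92 Å.

How far has each bond come? A convention is needed here: charges are IAO charges and bond orders are Wiberg bond orders in the IAO basis, at B3LYP-D3(BJ)/def2-SVP. With that settled, C4-N2 stands at 97% of its change in bond order at the transition state. For the two methyl bonds, C1-C4 stands at 42% of its change in bond order, and C1-C9 stands at 40% of its change in bond order. On average the three forming and breaking bonds stand at 60% of their change in bond order. On the position of the saddle point along the path, the blind forecast that the transition state would be late does not hold: this is a central transition state.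

How high is the climb? One more convention: barriers are counted from the minimum at the reactant end of the path; unless something else is named they are given in electronic energy, in the gas phase, at ωB97M-V/def2-TZVP//B3LYP-D3(BJ)/def2-SVP. The product end comes with a reaction energy of 39.7 kcal/mol in electronic energy between the minima at the two ends of the path at ωB97M-V/def2-TZVP//B3LYP-D3(BJ)/def2-SVP in the gas phase. For the step itself the computed result is a barrier in electronic energy above the minimum at the reactant end of the path at ωB97M-V/def2-TZVP//B3LYP-D3(BJ)/def2-SVP in the gas phase that comes to 97.8 kcal/mol. Set against that figure, the blind forecast of 95.0 kcal/mol for the barrier in electronic energy above the minimum at the reactant end of the path at ωB97M-V/def2-TZVP//B3LYP-D3(BJ)/def2-SVP in the gas phase lies 2.8 kcal/mol under the calculated value.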